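Student: How high is the barrier for this double hydrogen transfer, and how far does the number depend on the level of theory?

Tutor: Four bonds have to change in `C[C@H:7](c1ncco1)[OH:5].C1C[C:9](=[O:8])C1>>C[C:7](c1ncco1)=[O:5].C1C[CH:9]([OH:8])C1`: H7-C9 and H5-O8 form, while H7-C7 and O5-H5 break. The step drawn here, read from left to right, is an uncatalysed transfer of two hydrogens from an alcohol to a carbonyl group. Look at the atoms involved. C7 carries a methyl group, H7, O5 and a five-membered ring holding one nitrogen and one oxygen. C9 is the carbonyl carbon of a four-membered ring, and O8 is its oxygen. H7 moves from carbon to carbon, and H5 moves from oxygen to oxygen. Along the way, C7-O5 rises to a double bond and C9-O8 drops to a single bond.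

The saddle point and the minima on both sides were optimised at B3LYP-D3(BJ)/def2-SVP, and each other level is a single point on that set of geometries. How high does the saddle point lie above the separated molecules? What does the reaction energy come to? And how far do these numbers differ from level to level?

Start with the level of the optimisation. What follows is electronic energy at B3LYP-D3(BJ)/def2-SVP in the gas phase, with each barrier counted from the separated molecules, wherever nothing else is named. For the climb, the calculation finds a 21.5 kcal/mol barrier at B3LYP-D3(BJ)/def2-SVP in the gas phase, in electronic energy, above the separated molecules. Between the two sides of the step stands a reaction energy of 2.2 kcal/mol at B3LYP-D3(BJ)/def2-SVP in the gas phase, in electronic energy, between the separate, relaxed molecules of the two sides.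

The next single point uses M06-2X/6-311+G(d,p). The saddle point then stands at a 29.7 kcal/mol barrier at M06-2X/6-311+G(d,p)//B3LYP-D3(BJ)/def2-SVP in the gas phase, in electronic energy, above the separated molecules. For the two sides of the step, this single point yields a reaction energy of 2.7 kcal/mol at M06-2X/6-311+G(d,p)//B3LYP-D3(BJ)/def2-SVP in the gas phase, in electronic energy, between the separate, relaxed molecules of the two sides. Set against B3LYP-D3(BJ)/def2-SVP, M06-2X/6-311+G(d,p)//B3LYP-D3(BJ)/def2-SVP raises the barrier, counted from the separated molecules, by 8.2 kcal/mol; both barriers are in electronic energy in the gas phase.

The remaining single point uses ωB97M-V/def2-TZVP. Here the climb comes out as a 31.1 kcal/mol barrier at ωB97M-V/def2-TZVP//B3LYP-D3(BJ)/def2-SVP in the gas phase, in electronic energy, above the separated molecules. The two sides of the step are separated by a reaction energy of 3.4 kcal/mol at ωB97M-V/def2-TZVP//B3LYP-D3(BJ)/def2-SVP in the gas phase, in electronic energy, between the separate, relaxed molecules of the two sides. Set against B3LYP-D3(BJ)/def2-SVP, ωB97M-V/def2-TZVP//B3LYP-D3(BJ)/def2-SVP raises the barrier, counted from the separated molecules, by 9.6 kcal/mol; both barriers are in electronic energy in the gas phase.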